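Let us begin with what is drawn on the board: the hydrogen member as a labelled reaction, `[CH:4]1=[CH:3][CH2:7][S:6][CH:9]=[CH:1]1>>[CH:4](/[CH:3]=[CH2:7])=[CH:1]/[CH:9]=[S:6]`, and beside it the reactant of the 4-methoxyphenyl member, `COc1ccc([C:4]2=[CH:3][CH2:7][S:6][CH:9]=[CH:1]2)cc1`. Each reactant has a six-membered ring with one sulfur in it. Walking round the ring, we pass C4, C3, C7, S6, C9 and C1, with double bonds at C3-C4 and C1-C9. C7 is a methylene carbon, bonded to S6 and C3. The group we are changing stands on C4: a hydrogen in one member, a 4-methoxyphenyl group in the other.

The bond that breaks is S6-C7. In the drawing, C7-C3, C4-C1 and S6-C9 each rise to a double bond, while C3-C4 and C1-C9 each drop to a single bond. We end with an open chain that has a carbon-sulfur double bond at one terminus and a methylene end at the other. Where does our group sit relative to all this? C4 is neither end of S6-C7. It lies two bonds from C7 by way of C3, and three bonds from S6 in either direction round the ring.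

The forecaster reasoned that the breaking bond would be polarized, with partial negative character on sulfur and partial positive character on C7. The forecaster expected C4 to carry a share of that positive character, relayed through the double bond between C3 and C4. It reasoned that a 4-methoxyphenyl group on C4 would stabilize such character by donating through conjugation, while hydrogen would offer nothing. It thought that part of the aryl effect would already be present in the reactant, through conjugation with the ring. The forecaster concluded that the 4-methoxyphenyl member would have the lower barrier and guessed a size for the gap.

Unless something else is named, an energy here is an electronic energy at ωB97M-V/def2-TZVP on geometries from B3LYP-D3(BJ)/def2-SVP in the gas phase, and a barrier is counted from the reactant at its lowest located minimum. On the order of the two barriers, the blind forecast that the 4-methoxyphenyl member would have the lower barrier holds: the barrier in electronic energy above the reactant at its lowest located minimum at ωB97M-V/def2-TZVP//B3LYP-D3(BJ)/def2-SVP in the gas phase for the hydrogen member, 31.9 kcal/mol, is higher than that for the 4-methoxyphenyl member, 30.1 kcal/mol. The barrier in electronic energy above the reactant at its lowest located minimum at ωB97M-V/def2-TZVP//B3LYP-D3(BJ)/def2-SVP in the gas phase of the 4-methoxyphenyl member lies 1.8 kcal/mol below that of the hydrogen member. Turning to size, the blind forecast of 2.5 kcal/mol for the gap by which the 4-methoxyphenyl member would lie below the other, both barriers taken in electronic energy above the reactant at its lowest located minimum at ωB97M-V/def2-TZVP//B3LYP-D3(BJ)/def2-SVP in the gas phase, came out 0.7 kcal/mol too large, which counts as a hit.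

Now we look at the transition state of each member, starting with S6-C7, the bond that breaks, and the two atoms at its ends. By bond order is meant the Wiberg bond order in the IAO basis, by charge the IAO charge, at B3LYP-D3(BJ)/def2-SVP. The two members are about the same in the charge on S6 and the charge on C7, all at the transition state. Along the path, the transition state is late in both members.

Where does the step end for each member? The reaction energy in electronic energy between the reactant and the product, each at its lowest located minimum at ωB97M-V/def2-TZVP//B3LYP-D3(BJ)/def2-SVP in the gas phase for the hydrogen member, 18.2 kcal/mol, and that for the 4-methoxyphenyl member, 18.8 kcal/mol, are about the same.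

We finish with a second pair of barriers: the barrier in electronic energy above the reactant at its lowest located minimum at B3LYP-D3(BJ)/def2-SVP in the gas phase for the 4-methoxyphenyl member, 21.8 kcal/mol, is lower than that for the hydrogen member, 24.1 kcal/mol.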